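Question: for the ring closure of `C/[N:5]=[C:1](\C)[CH:3]=[C:8]=O` to `CC1=CC(=O)N1C`, how high is the barrier, and how far does the number differ among the levels of theory applied to it?

Answer. The one bond to be made is N5-C8, which forms between the imine nitrogen and the central carbon of the ketene unit. No bond breaks. The remaining changes lie along the chain that joins these two atoms. C1-N5 is drawn double in the reactant and drops to a single bond. C1-C3 is drawn single and rises to a double bond. C3-C8 is drawn double and drops to a single bond. With labels the step is written `C/[N:5]=[C:1](\C)[CH:3]=[C:8]=O>>C[N:5]1[C:8](=O)[CH:3]=[C:1]1C`. N5 carries a methyl group, C1 carries another, C3 carries a hydrogen, and C8 keeps its oxygen throughout. The product is a ring of four members with a carbonyl group next to nitrogen. At the saddle point the reacting atoms N5, C1, C3 and C8 form a ring of four atoms.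

Two things are open. How high does the saddle point lie above the open chain? Where does the closed ring lie relative to the open chain?

A convention comes before any energy: what follows is electronic energy at B3LYP-D3(BJ)/def2-SVP in the gas phase wherever nothing else is named, with each barrier counted from the minimum at the reactant end of the path. For the geometry's own level the calculation finds a 13.5 kcal/mol barrier in electronic energy above the minimum at the reactant end of the path at B3LYP-D3(BJ)/def2-SVP in the gas phase. The closed ring comes with a reaction energy in electronic energy between the minima at the two ends of the path at B3LYP-D3(BJ)/def2-SVP in the gas phase that comes to 5.3 kcal/mol.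

Next the same level with its dispersion term removed. Here the climb comes out as a 13.5 kcal/mol barrier in electronic energy above the minimum at the reactant end of the path at B3LYP/def2-SVP//B3LYP-D3(BJ)/def2-SVP in the gas phase. On the part played by that term, at B3LYP-D3(BJ)/def2-SVP, in electronic energy, the D3(BJ) dispersion term moves the barrier, counted from the minimum at the reactant end of the path, by 0.0 kcal/mol, which counts as about the same. The two ends of the path are separated by a reaction energy in electronic energy between the minima at the two ends of the path at B3LYP/def2-SVP//B3LYP-D3(BJ)/def2-SVP in the gas phase that comes to 5.2 kcal/mol.

What do the two remaining levels give as single points? The first of them yields a 16.8 kcal/mol barrier in electronic energy above the minimum at the reactant end of the path at M06-2X/def2-TZVP//B3LYP-D3(BJ)/def2-SVP in the gas phase. Set against the geometry's own level, in electronic energy in the gas phase, the change from B3LYP-D3(BJ)/def2-SVP to M06-2X/def2-TZVP//B3LYP-D3(BJ)/def2-SVP raises the barrier, counted from the minimum at the reactant end of the path, by 3.3 kcal/mol. For the ring closure as a whole it has a reaction energy in electronic energy between the minima at the two ends of the path at M06-2X/def2-TZVP//B3LYP-D3(BJ)/def2-SVP in the gas phase that comes to 4.6 kcal/mol.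

The second of them yields a 15.1 kcal/mol barrier in electronic energy above the minimum at the reactant end of the path at ωB97M-V/def2-TZVP//B3LYP-D3(BJ)/def2-SVP in the gas phase. Beside this barrier stands a reaction energy in electronic energy between the minima at the two ends of the path at ωB97M-V/def2-TZVP//B3LYP-D3(BJ)/def2-SVP in the gas phase that comes to 3.6 kcal/mol. As for the shift, in electronic energy in the gas phase, the change from B3LYP-D3(BJ)/def2-SVP to ωB97M-V/def2-TZVP//B3LYP-D3(BJ)/def2-SVP raises the barrier, counted from the minimum at the reactant end of the path, by 1.6 kcal/mol.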